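Two bonds have to form in `C(Nc1nc(OCc2ccccc2C)c2[nH]cnc2n1)(c1ccc(-[c:3]2[n:6][n:10][c:1](C)[n:2][n:7]2)cc1)=O.[C@@H]12[CH:8]=[CH:4][C@H](CC2)C1>>c1cc(ccc1C(Nc1nc2c(c(OCc3c(C)cccc3)n1)[nH]cn2)=O)[C@:3]12[C@@H:4]3[C@@H:8]([C@@H]4C[C@H]3CC4)[C@@:1]([N:10]=[N:6]1)(C)[N:2]=[N:7]2`: C3-C4 and C1-C8. Nothing has to break outright. C4-C8 becomes single, and N6-C3, C3-N7, C1-N10 and C1-N2 each drop to a single bond. N10-N6 becomes a double bond, and N7-N2 becomes a double bond too.

The drawing shows a cycloaddition of an alkene to a tetrazine, as far as the bicycle that still holds nitrogen.

What sits on the reacting atoms? The ring of the substrate has six members. C3 and C1 are not neighbours in it: N6 and N10 lie between them on one side, N2 and N7 on the other. C3 carries the aryl ring with the amide group, and C1 carries a methyl group. C4 and C8 are the alkene carbons of the norbornene, each with one hydrogen and one bridgehead carbon. In the product, C3 holds the aryl ring, N6, N7 and C4, while C1 holds the methyl group, N10, N2 and C8. The geometries and energies were obtained with a neural network potential named OrbMol v2. The potential was fitted to ωB97M-V with def2-TZVPD. A small network taught on similar steps at the potential's target DFT level corrected both geometries and energies.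

C3 and C1 bear different groups. Are the two new bonds equally long at the saddle point? C3-C4 in the transition state, 2.19 Å, is longer than C1-C8, 2.15 Å. Beside these stand C3-C4 measuring 1.56 Å at the path's product end and C1-C8 measuring 1.55 Å at the path's product end.

On bond orders and charges, GFN2-xTB supplied both the charges and the Wiberg bond orders. What are the bond orders of the changing bonds at the saddle point? The two new bonds show C3-C4 with a bond order of 0.27 in the transition structure and C1-C8 with a bond order of 0.30. The alkene bond comes in at C4-C8 with a bond order of 1.52. The two nitrogen pairs stand at N10-N6 with a bond order of 1.56 and N7-N2 with a bond order of 1.51. Around C3 the ring has N6-C3 with a bond order of 1.21 and C3-N7 with a bond order of 1.26, and around C1 it has C1-N10 with a bond order of 1.22 and C1-N2 with a bond order of 1.25.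

Which of the two molecules gives charge to the other? The norbornene has given up electron density at the saddle point, and the substrate has taken up electron density at the saddle point.

How high is the climb, and where does the step finish? For the energies, gas-phase electronic energy is meant, measured from the separate molecules. The calculation returns a barrier that comes to 8.2 kcal/mol. The step as a whole carries a -29.0 kcal/mol reaction energy between the separated, relaxed molecules of the two sides. The barrier belongs to one starting conformer.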